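In `[CH:8]#[N+:1][O-:2].FC(F)[C:3](C(F)(F)F)=[O:9]>>FC(F)[C@:3]1(C(F)(F)F)[O:2][N:1]=[CH:8][O:9]1`, two bonds have to be made, C8-O9 and O2-C3, and no bond is broken outright: C8-N1 drops from a triple to a double bond, and O9-C3 drops to a single bond. As drawn, from left to right, this step is a 1,3-dipolar cycloaddition of a nitrile oxide to a carbonyl group.

The nitrile oxide `[CH:8]#[N+:1][O-:2]` is a chain of three heavy atoms, C8, N1 and O2, and its one substituent is the hydrogen on C8. As drawn, N1 carries a formal positive charge, O2 carries a formal negative charge, and C8 is tied to N1 by a triple bond. The ketone `FC(F)[C:3](C(F)(F)F)=[O:9]` has its carbonyl carbon C3 double-bonded to O9. C3 carries a difluoromethyl group and a trifluoromethyl group, with five fluorines between them. The carbon-fluorine bonds stand nowhere among the changes, and both groups stay on C3 throughout.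

Each end of the nitrile oxide meets one end of the carbonyl group: carbon C8 takes oxygen O9, and oxygen O2 takes carbon C3. N1 gets no new partner. It stays between C8 and O2, and the drawings show its link to O2 as a single line on both sides.

The product `FC(F)[C@:3]1(C(F)(F)F)[O:2][N:1]=[CH:8][O:9]1` has a new ring of five atoms, O2, N1, C8, O9 and C3, and the formal charges are gone. C8 keeps its hydrogen and now also bears O9. C3 is now a saturated carbon with the two ring oxygens and the two fluorinated groups, and it is drawn with a defined configuration.

The geometries come from B3LYP-D3(BJ)/def2-SVP; the barriers, electronic energies in the gas phase, count from the separated molecules. +1.6 kcal/mol: by so much this step's barrier moves from B3LYP-D3(BJ)/def2-SVP, 5.6 kcal/mol, to ωB97M-V/def2-TZVP, 7.2 kcal/mol. The class's own record, 42 steps computed alike: a median move of +2.0 kcal/mol, eight of ten from +1.5 kcal/mol to +2.7 kcal/mol: this step lies inside that span. Add the class's median to a barrier at B3LYP-D3(BJ)/def2-SVP: in eight of ten or more of these steps the sum lay within 0.7 kcal/mol of the barrier at ωB97M-V/def2-TZVP; on a next step of the class allow for as much. For this step too the sum came within the allowance: 7.6 kcal/mol, 0.4 kcal/mol from its barrier at ωB97M-V/def2-TZVP; taken as it is, the barrier at B3LYP-D3(BJ)/def2-SVP misses that at ωB97M-V/def2-TZVP by 1.6 kcal/mol; this step is itself among the 42 steps counted.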